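In the step `FC(F)(F)C(F)(F)[C@@H]1C[C@@H:3]2[N:4]=[N:5][C@H:2]1[CH:8]=[N:7]2>>FC(F)(F)C(F)(F)[C@@H]1C[CH:3]=[N:7][CH:8]=[CH:2]1.[N:5]#[N:4]`, the bonds that have to break are C2-N5 and N4-C3, and as drawn no bond forms. C2 and C3 are the bridgeheads of the bicyclic reactant, and three bridges run between them: N5 and N4 joined by a double bond, C8 and N7 joined by a double bond, and a two-carbon bridge in which a methylene carbon sits on C3 and the carbon bearing the pentafluoroethyl group sits on C2. As drawn, from left to right, this step is a retro-Diels-Alder loss of dinitrogen from the bicyclic adduct of an azine and an alkene. With C2-N5 and N4-C3 broken, N4 and N5 leave as dinitrogen, and N5-N4 rises to a triple bond. The atoms C2, C8, N7 and C3, the methylene carbon and the substituted carbon stay behind in a ring of six atoms. In that ring C3-N7 rises to a double bond, C2-C8 rises to a double bond, and N7-C8 drops to a single bond.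

The saddle point and the minima on both sides were optimised at B3LYP-D3(BJ)/def2-SVP, and every other level below is a single point on those geometries. How high is the barrier to losing the two nitrogen atoms, how much energy separates the two sides, and how far do both figures differ from one level to the next? The level here is B3LYP-D3(BJ)/def2-SVP in the gas phase and the kind of energy electronic energy, save where another is named; a barrier is measured from the reactant at its lowest located minimum. For the passage from the bicyclic reactant to the six-membered ring and dinitrogen, the calculation gives a 7.9 kcal/mol barrier at B3LYP-D3(BJ)/def2-SVP in the gas phase, in electronic energy, above the reactant at its lowest located minimum. The step as a whole carries a reaction energy of -32.1 kcal/mol at B3LYP-D3(BJ)/def2-SVP in the gas phase, in electronic energy, between the separate, relaxed molecules of the two sides.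

What becomes of these two figures when the energy is taken again on the optimised structures? The series of single points opens with a 10.8 kcal/mol barrier at M06-2X/6-31G(d)//B3LYP-D3(BJ)/def2-SVP in the gas phase, in electronic energy, above the reactant at its lowest located minimum for the loss of dinitrogen. The whole step comes with a reaction energy of -31.1 kcal/mol at M06-2X/6-31G(d)//B3LYP-D3(BJ)/def2-SVP in the gas phase, in electronic energy, between the separate, relaxed molecules of the two sides. Going from B3LYP-D3(BJ)/def2-SVP to M06-2X/6-31G(d)//B3LYP-D3(BJ)/def2-SVP, in electronic energy in the gas phase, raises the barrier, counted from the reactant at its lowest located minimum, by 2.9 kcal/mol.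

With the functional of that single point kept and another basis set in place, the breaking of C2-N5 and N4-C3 now faces a 10.3 kcal/mol barrier at M06-2X/6-311+G(d,p)//B3LYP-D3(BJ)/def2-SVP in the gas phase, in electronic energy, above the reactant at its lowest located minimum. For the step as a whole there is a reaction energy of -36.0 kcal/mol at M06-2X/6-311+G(d,p)//B3LYP-D3(BJ)/def2-SVP in the gas phase, in electronic energy, between the separate, relaxed molecules of the two sides. Going from B3LYP-D3(BJ)/def2-SVP to M06-2X/6-311+G(d,p)//B3LYP-D3(BJ)/def2-SVP, in electronic energy in the gas phase, raises the barrier, counted from the reactant at its lowest located minimum, by 2.4 kcal/mol.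

With both the functional and the basis set exchanged, the saddle point now carries an 11.8 kcal/mol barrier at ωB97X-D/def2-TZVP//B3LYP-D3(BJ)/def2-SVP in the gas phase, in electronic energy, above the reactant at its lowest located minimum. The two sides of the step are separated by a reaction energy of -36.1 kcal/mol at ωB97X-D/def2-TZVP//B3LYP-D3(BJ)/def2-SVP in the gas phase, in electronic energy, between the separate, relaxed molecules of the two sides. Going from B3LYP-D3(BJ)/def2-SVP to ωB97X-D/def2-TZVP//B3LYP-D3(BJ)/def2-SVP, in electronic energy in the gas phase, raises the barrier, counted from the reactant at its lowest located minimum, by 3.9 kcal/mol.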